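The bonds to be made and broken are read off `C[Si](C)(C)[N:1]=[N+:9]=[N-:4].Br[C:2]#[CH:6]>>C[Si](C)(C)[n:1]1[n:9][n:4][c:2](Br)[cH:6]1` by their labels: N1-C6 and N4-C2 have to form, and no bond between labelled atoms breaks outright. The step drawn here, read from left to right, is a 1,3-dipolar cycloaddition of an azide to an alkyne.

The azide is `C[Si](C)(C)[N:1]=[N+:9]=[N-:4]`. Its silicon atom carries three methyl groups and one nitrogen, N1. From N1 the chain runs through N9 to N4, with N1-N9 and N9-N4 both drawn as double bonds. N9 bears the formal plus charge, N4 bears the formal minus charge, and N1 has no formal charge. N4 is the end of the chain and carries nothing else.

The alkyne is `[CH:6]#[C:2]Br`, bromoacetylene. It has two carbons, joined by the triple bond C6-C2. C2 bears the bromine atom and C6 bears the hydrogen atom.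

The labels fix which end meets which. N1, the nitrogen with the silyl group, bonds to C6, the carbon with the hydrogen. N4, the free end of the azide, bonds to C2, the carbon with the bromine. N9 gains no bond to either carbon. The two ends of a three-atom unit are tied to the two ends of a two-atom unit, and at the saddle point the reacting atoms N1, N9, N4, C2 and C6 form a ring of five atoms. N1-N9, N9-N4 and C6-C2 remain as links between the same atoms. The silicon-nitrogen bond and the carbon-bromine bond are untouched.

What is new in the product, `C[Si](C)(C)[n:1]1[cH:6][c:2](Br)[n:4][n:9]1`, is a five-membered ring of three nitrogens and two carbons, closed by N1-C6 and N4-C2. In it N1 bears the trimethylsilyl group, C2 the bromine and C6 the hydrogen, and the formal charges are gone.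

In this class two molecules meet at the saddle point; level, geometries and harmonic frequencies: B3LYP-D3(BJ)/def2-SVP; ideal gases, 298.15 K, 1 atm each; barriers count from the separated molecules.

A Gibbs free energy of activation adds to the electronic barrier the changes in zero-point energy, thermal enthalpy and, times minus the temperature, entropy.

The barrier goes from 17.4 kcal/mol in electronic energy to 28.3 kcal/mol in free energy: by +10.9 kcal/mol.

The entropy term alone comes to +10.9 kcal/mol: at the saddle point two molecules move as one unit, and free motion has turned into vibration.

Four in five of 132 counted reactions of the class show a correction from +11.5 kcal/mol to +14.1 kcal/mol, median +12.4 kcal/mol; here it lies under that range.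

What to try on a further reaction of the class: add 12.4 kcal/mol, allow a margin of 1.7 kcal/mol; at least four cases in five stayed inside that.

For this reaction the sum is 29.8 kcal/mol, the computed barrier 28.3 kcal/mol: a gap of 1.5 kcal/mol, inside the margin; the margin is the longer of that range's two sides from the median, so a reaction beyond the end nearer the median can still lie inside it.

How often such an estimate holds was counted on some computed cases of the class; for further cases it may hold less often.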